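`C=[C:6]1O[C:5](O)=[CH:2][N:3]1C`

I start with a ring of four atoms: C5, C2, N3 and C6 are the reacting atoms at the saddle point of `C=[C:6]1O[C:5](O)=[CH:2][N:3]1C>>C=[C:6]1O[C@:5]1(O)/[CH:2]=[N:3]/C`. Now I read the reactant. It has a five-membered ring of C6, an oxygen, C5, C2 and N3. C5 carries a hydroxyl group. N3 carries a methyl group. C6 carries a methylene end outside the ring. C5 and C2 share a double bond.

Now I go through the changes. C5-C6 forms. N3-C6 breaks. N3-C2 rises to a double bond. C5-C2 drops to a single bond. The product has a three-membered ring of C5, C6 and the oxygen. C5 keeps its hydroxyl group and now holds C2 as a side chain, with N3 and its methyl group at the end.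

I have two questions. How high is the barrier to this change? How far does that number differ from level to level?

I fix the structures before I answer. The saddle point and the minima on both sides were optimised at B3LYP-D3(BJ)/def2-SVP. Every other level is a single point on those geometries. The level is B3LYP-D3(BJ)/def2-SVP in the gas phase and the energies are given in electronic energy, unless something else is named; a barrier is counted from the minimum at the reactant end of the path.

I take the level of the optimisation as my anchor. The calculation finds a barrier in electronic energy above the minimum at the reactant end of the path at B3LYP-D3(BJ)/def2-SVP in the gas phase that comes to 84.1 kcal/mol. Next comes a barrier in electronic energy above the minimum at the reactant end of the path at M06-2X/def2-TZVP//B3LYP-D3(BJ)/def2-SVP in the gas phase that comes to 85.8 kcal/mol. I finish the barriers with a barrier in electronic energy above the minimum at the reactant end of the path at ωB97M-V/def2-TZVP//B3LYP-D3(BJ)/def2-SVP in the gas phase that comes to 84.6 kcal/mol.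

What about the two ends of the path? I keep the same order. The computed value starts with a reaction energy of 30.0 kcal/mol in electronic energy between the minima at the two ends of the path at B3LYP-D3(BJ)/def2-SVP in the gas phase. Next comes a reaction energy of 27.1 kcal/mol in electronic energy between the minima at the two ends of the path at M06-2X/def2-TZVP//B3LYP-D3(BJ)/def2-SVP in the gas phase. I close this set with a reaction energy of 26.0 kcal/mol in electronic energy between the minima at the two ends of the path at ωB97M-V/def2-TZVP//B3LYP-D3(BJ)/def2-SVP in the gas phase.

Now I return to the barrier. How far does each single point stand from the anchor? I take the levels in the same order. In electronic energy in the gas phase, the change from B3LYP-D3(BJ)/def2-SVP to M06-2X/def2-TZVP//B3LYP-D3(BJ)/def2-SVP raises the barrier, counted from the minimum at the reactant end of the path, by 1.7 kcal/mol. I make the second comparison the same way: in electronic energy in the gas phase, the change from B3LYP-D3(BJ)/def2-SVP to ωB97M-V/def2-TZVP//B3LYP-D3(BJ)/def2-SVP moves the barrier, counted from the minimum at the reactant end of the path, by 0.5 kcal/mol, which counts as about the same.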